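`CCC(=O)[N:5]=[S:4](CC)[CH2:7][CH3:3]`

What exactly changes between the two sides of this step, atom by atom?

Start with what the drawing puts on the reacting atoms: N5 bears a propanoyl group, S4 bears two ethyl groups, and one of those ethyl groups is the labelled chain of C7 and C3, with H3 on C3, as `CCC(=O)[N:5]=[S:4](CC)[CH2:7][CH3:3]>>CCC(=O)[NH:5][S:4]CC.[CH2:7]=[CH2:3]` lays out.

The step drawn here, read from left to right, is a syn elimination of a sulfilimine over five centres, the nitrogen taking the beta hydrogen, giving an alkene and a sulfenamide.

The left side is one molecule, `CCC(=O)[N:5]=[S:4](CC)[CH2:7][CH3:3]`, with a double bond drawn between sulfur and nitrogen. In it, C3 is a methyl carbon carrying H3, and C7 is a methylene carbon bound to S4. The right side has two molecules. The sulfenamide `CCSNC(=O)CC` has a nitrogen carrying the propanoyl group and H3, joined by a single bond to a sulfur that holds one ethyl group. The other molecule is ethene, `[CH2:7]=[CH2:3]`, made of C3 and C7 alone.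

One new bond appears, H3-N5. Two bonds are gone: H3-C3, as H3 passes from C3 to N5, and C7-S4. C3-C7, a single bond on the left, rises to a double bond in ethene. S4 has three neighbours on the left, N5 and two carbons, and two on the right, N5 and one carbon. N5 has two neighbours on the left, S4 and the carbonyl carbon, and three on the right, with H3 added.

The comparison is of electronic energies in the gas phase; each reaction energy is taken between the separate, relaxed molecules of the two sides; the geometries come from B3LYP-D3(BJ)/def2-SVP and stay the same at both levels.

At B3LYP-D3(BJ)/def2-SVP this step's reaction energy is -0.4 kcal/mol; at ωB97M-V/def2-TZVP it is 3.7 kcal/mol; the shift is +4.1 kcal/mol; the two levels give the reaction energy opposite signs.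

Over 95 counted steps of this class, the same change of level shifts the reaction energy by +4.6 kcal/mol in the median, by +3.8 kcal/mol to +5.8 kcal/mol in eight of ten; this step is among those counted and lies inside that span.

For a further step of this class, the class's rule gives that step's reaction energy at ωB97M-V/def2-TZVP as the one at B3LYP-D3(BJ)/def2-SVP plus 4.6 kcal/mol; 1.2 kcal/mol is the margin, as far as that span reaches from the median; it is the shift's spread that the margin measures: how near either level comes to the true value is another matter.

On this step: -0.4 kcal/mol plus 4.6 kcal/mol gives 4.2 kcal/mol, against 3.7 kcal/mol at ωB97M-V/def2-TZVP, 0.5 kcal/mol away, inside the margin; the rule aside, 4.1 kcal/mol separates the value at B3LYP-D3(BJ)/def2-SVP from the value at ωB97M-V/def2-TZVP.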